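I start with the ring of atoms in which the bonds change, and I read it off `C=CC[N+:6](=[CH2:8])[O-:9].C1CC([CH:2]=[CH2:1])C1>>C=CC[N:6]1[CH2:8][CH2:1][C@@H:2](C2CCC2)[O:9]1`. At the saddle point, C8, N6, O9, C2 and C1 form a ring of five atoms, and the shape is exo. As drawn, from left to right, this step is a 1,3-dipolar cycloaddition of a nitrone to an alkene. Now the bonds, one at a time. C8 is the methylene carbon on N6. C1 is the methylene end of the alkene. C2 carries the cyclobutyl group. C8-C1 is a new bond. O9-C2 is a new bond. That makes two bonds that form. C8-N6 drops to a single bond. C1-C2 drops to a single bond. N6 starts with a formal plus and O9 with a formal minus, and the product carries neither charge.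

I commit to one set of structures. The saddle point and the minima on both sides were optimised at B3LYP-D3(BJ)/def2-SVP. Every other level here is a single point on those structures. So I have three questions. How high is the barrier? How much energy does the step release? How far does each number shift from level to level?

The level is B3LYP-D3(BJ)/def2-SVP in the gas phase, the energies are given in electronic energy and a barrier is counted from the separated molecules, unless something else is named. On that footing, the calculation yields a 5.0 kcal/mol barrier in electronic energy above the separated molecules at B3LYP-D3(BJ)/def2-SVP in the gas phase. For the step as a whole I note a reaction energy that comes to -33.6 kcal/mol in electronic energy between the separate, relaxed molecules of the two sides at B3LYP-D3(BJ)/def2-SVP in the gas phase.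

Now I change the basis set and keep the rest of the level's name. The saddle point then stands at a 4.7 kcal/mol barrier in electronic energy above the separated molecules at B3LYP-D3(BJ)/6-31G(d)//B3LYP-D3(BJ)/def2-SVP in the gas phase. The step comes with a reaction energy that comes to -35.9 kcal/mol in electronic energy between the separate, relaxed molecules of the two sides at B3LYP-D3(BJ)/6-31G(d)//B3LYP-D3(BJ)/def2-SVP in the gas phase. In electronic energy in the gas phase, the change from B3LYP-D3(BJ)/def2-SVP to B3LYP-D3(BJ)/6-31G(d)//B3LYP-D3(BJ)/def2-SVP moves the barrier, counted from the separated molecules, by 0.3 kcal/mol: the two values count as about the same.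

Next I keep that basis set and leave off the dispersion term. I write down a 12.1 kcal/mol barrier in electronic energy above the separated molecules at B3LYP/6-31G(d)//B3LYP-D3(BJ)/def2-SVP in the gas phase. Beside it goes a reaction energy that comes to -29.6 kcal/mol in electronic energy between the separate, relaxed molecules of the two sides at B3LYP/6-31G(d)//B3LYP-D3(BJ)/def2-SVP in the gas phase. In electronic energy in the gas phase, the change from B3LYP-D3(BJ)/def2-SVP to B3LYP/6-31G(d)//B3LYP-D3(BJ)/def2-SVP raises the barrier, counted from the separated molecules, by 7.1 kcal/mol.

One level remains, with another functional and another basis set. Here the calculation has a 7.8 kcal/mol barrier in electronic energy above the separated molecules at PBE0-D3(BJ)/def2-TZVP//B3LYP-D3(BJ)/def2-SVP in the gas phase. The step itself comes with a reaction energy that comes to -36.2 kcal/mol in electronic energy between the separate, relaxed molecules of the two sides at PBE0-D3(BJ)/def2-TZVP//B3LYP-D3(BJ)/def2-SVP in the gas phase. In electronic energy in the gas phase, the change from B3LYP-D3(BJ)/def2-SVP to PBE0-D3(BJ)/def2-TZVP//B3LYP-D3(BJ)/def2-SVP raises the barrier, counted from the separated molecules, by 2.8 kcal/mol.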